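Look at what sits on the reacting atoms in `CC(=O)/[CH:1]=[CH:4]/[CH:2]=[CH2:6].FC[CH:3]=[O:8]>>CC(=O)[C@@H:1]1[CH:4]=[CH:2][CH2:6][O:8][C@H:3]1CF`. You see the acetyl group on C1, at one end of the four-carbon chain, and a bare methylene end at C6. On the other partner, C3 is the aldehyde carbon, bearing the fluoromethyl group and doubly bonded to O8. As drawn, from left to right, this step is a hetero-Diels-Alder reaction of a diene with a heterodienophile. Which bonds change? Two bonds form, C1-C3 and C6-O8. C4-C2 rises to a double bond, while C1-C4, C2-C6 and C3-O8 each drop to a single bond. The product ring holds six atoms: C1, C4, C2, C6, O8 and C3. The transition state in the calculation is exo, with the acetyl carbonyl group s-trans to the C1-C4 double bond.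

How high should the climb be? The forecaster reasoned that the acetyl group would lower the donor ability of the diene. It thought the aldehyde was an acceptor as well, so that neither frontier gap would be small. The forecaster judged an aldehyde to be a weak partner for a diene. It expected the uncatalysed step to carry a barrier above that of an all-carbon case. And the energy of the whole step? The forecaster reasoned that two pi bonds would be traded for two sigma bonds. It expected a gain below that of an all-carbon case because the carbonyl pi bond was strong. It expected the acetyl group to lose its extended conjugation with the diene. The forecaster concluded that the step would be exothermic.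

Unless the sentence names something else, read every energy as electronic energy at ωB97M-V/def2-TZVP on geometries from B3LYP-D3(BJ)/def2-SVP in the gas phase and every barrier as measured from the separated molecules. What is the barrier, then? The calculation gives a 23.5 kcal/mol barrier at ωB97M-V/def2-TZVP//B3LYP-D3(BJ)/def2-SVP in the gas phase, in electronic energy, above the separated molecules. On that height, the blind forecast of 30.0 kcal/mol for the barrier in electronic energy above the separated molecules at ωB97M-V/def2-TZVP//B3LYP-D3(BJ)/def2-SVP in the gas phase was 6.5 kcal/mol too high.

That is one number for one saddle point, and other kinds of energy give other numbers for it. Start from this bare electronic energy and walk through the kinds. Next comes a 26.5 kcal/mol barrier at ωB97M-V/def2-TZVP//B3LYP-D3(BJ)/def2-SVP in the gas phase, in electronic energy with zero-point energy, above the separated molecules. Enthalpy is the following stop, with a 25.1 kcal/mol barrier at ωB97M-V/def2-TZVP//B3LYP-D3(BJ)/def2-SVP in the gas phase, in enthalpy, above the separated molecules. And free energy? The same saddle point stands at a 40.9 kcal/mol barrier at ωB97M-V/def2-TZVP//B3LYP-D3(BJ)/def2-SVP in the gas phase, in free energy (harmonic, 1 atm), above the separated molecules. Treat the low modes differently and you read a 40.8 kcal/mol barrier at ωB97M-V/def2-TZVP//B3LYP-D3(BJ)/def2-SVP in the gas phase, in free energy (low modes after Grimme, 1 atm), above the separated molecules. What about the standard state? For dissolved species, the standard state of a free energy means that each species is counted at a fixed reference concentration on the molar scale, in place of a fixed reference pressure. Move to that reference and you see a 39.0 kcal/mol barrier at ωB97M-V/def2-TZVP//B3LYP-D3(BJ)/def2-SVP in the gas phase, in free energy (harmonic, 1 M), above the separated molecules. The series closes at a 38.9 kcal/mol barrier at ωB97M-V/def2-TZVP//B3LYP-D3(BJ)/def2-SVP in the gas phase, in free energy (low modes after Grimme, 1 M), above the separated molecules.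

Where does the step lead? The step ends with a -21.5 kcal/mol reaction energy at ωB97M-V/def2-TZVP//B3LYP-D3(BJ)/def2-SVP in the gas phase, in electronic energy, between the minima at the two ends of the path. The path also has a -17.4 kcal/mol reaction energy at B3LYP-D3(BJ)/def2-SVP in the gas phase, in electronic energy, between the minima at the two ends of the path. The separated molecules give a -26.2 kcal/mol reaction energy at ωB97M-V/def2-TZVP//B3LYP-D3(BJ)/def2-SVP in the gas phase, in electronic energy, between the separate, relaxed molecules of the two sides. The blind forecast of -17.0 kcal/mol for the reaction energy in electronic energy between the separate, relaxed molecules of the two sides at ωB97M-V/def2-TZVP//B3LYP-D3(BJ)/def2-SVP in the gas phase was 9.2 kcal/mol too high.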